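`C#[C:4][C:3](O)(C=C)[C-:8]=[NH2+:2]`

One carbon of the starting molecule, C3, carries a hydroxyl group and a vinyl group, and its other two bonds run to the reacting atoms C4 and C8: `C#[C:4][C:3](O)(C=C)[C-:8]=[NH2+:2]>>C#[C:4]/[C:8]([NH2:2])=[C:3](\O)C=C`. A carbon-carbon bond forms, a carbon-carbon bond breaks, a carbon-carbon single bond becomes a double bond and a carbon-nitrogen double bond becomes a single bond: this step and the other members of its class, steps that start from one molecule, taken from a public data set and computed anew, share this pattern of bonds. In the steps of one class the same bonds change and the same ones share an atom; the members have at most 10 non-hydrogen atoms. C4 is the inner carbon of an ethynyl group, joined by a triple bond to a terminal carbon that bears one hydrogen. C8 is a two-coordinate carbon with a formal negative charge and no hydrogen, joined to C3 by a single bond and to N2 by a double bond. N2 bears two hydrogens and a formal positive charge, which leaves the molecule neutral overall as drawn. The ethynyl group passes from C3 to C8: the C3-C4 bond breaks and the new C8-C4 bond forms. C3-C8 rises to a double bond, and C8-N2 drops to a single bond. At the saddle point C3, C4 and C8 form a ring of three atoms, and N2 lies outside it. New in the product is the C3-C8 double bond, with C3 now bearing the hydroxyl and vinyl groups and C8 the ethynyl group and an amino group; both formal charges are gone. Barriers from the minimum at the reactant end of the path, in electronic energy, in the gas phase, on geometries optimised at B3LYP-D3(BJ)/def2-SVP. This step's barrier is 29.3 kcal/mol at M06-2X/def2-TZVP and 31.9 kcal/mol at ωB97M-V/def2-TZVP: it moves by +2.6 kcal/mol. Over 137 steps of the class, computed alike, that change has a median of +2.1 kcal/mol; its middle eight tenths run from +1.2 kcal/mol to +2.8 kcal/mol: this step lies inside that span. For a next step computed alike expect the barrier at ωB97M-V/def2-TZVP within 0.9 kcal/mol of its barrier at M06-2X/def2-TZVP plus the class's median: eight of ten or more of the counted steps lay inside. With nothing added this step's barriers at M06-2X/def2-TZVP and at ωB97M-V/def2-TZVP lie 2.6 kcal/mol apart; the sum with the median, 31.4 kcal/mol, is 0.5 kcal/mol off, within the allowance. This step belongs to the 137 steps counted.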